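Start with the groups on the reacting atoms in `CCC/C(C)=[C:9]1\[CH2:4][C:2](=O)[O:6]1`: C2 carries a carbonyl oxygen and is bonded to the ring oxygen O6, C4 is a methylene between C2 and C9, and C9 carries O6 and a double bond out to a carbon bearing a methyl group and a propyl chain. That molecule is built on one four-membered ring. The step as drawn is `CCC/C(C)=[C:9]1\[CH2:4][C:2](=O)[O:6]1>>CCCC(C)=[C:9]=[CH2:4].O=[C:2]=[O:6]`. As drawn, from left to right, this step is a loss of carbon dioxide from a 4-alkylidene beta-lactone to an allene.

On the right stand two molecules. One is `CCCC(C)=[C:9]=[CH2:4]`, an open chain in which C9 sits between two double bonds, one of them to the methylene carbon C4. The other is `O=[C:2]=[O:6]`, in which C2 has a double bond to each of its two oxygens, O6 and the former carbonyl oxygen. Two ring bonds break: C4-C2 is lost and O6-C9 is lost. These two bonds share no atom, so the ring comes apart into two fragments. C4-C9, a single bond on the left, rises to a double bond. C2-O6, also a single bond on the left, rises to a double bond as well.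

By reaction energy is meant the difference between the separate, relaxed molecules of the two sides; only the level of the energy changes: the geometries are those of B3LYP-D3(BJ)/def2-SVP; electronic energies in the gas phase are used throughout. From B3LYP/def2-SVP to B3LYP-D3(BJ)/def2-SVP this step's reaction energy goes from -1.9 kcal/mol to 2.1 kcal/mol: a shift of +4.0 kcal/mol; so the reaction energy changes sign with the level. Among the 60 steps counted for this class, the median shift is +3.3 kcal/mol and eight of ten fall between +2.9 kcal/mol and +4.5 kcal/mol; among those counted, this step lies inside that span. On a further step of the class, the reaction energy at B3LYP-D3(BJ)/def2-SVP is estimated as the one at B3LYP/def2-SVP plus 3.3 kcal/mol, allowing 1.2 kcal/mol, as far as that span reaches from the median; that margin is on the change of level alone. For this step the rule yields -1.9 kcal/mol plus 3.3 kcal/mol, that is 1.4 kcal/mol; the calculation at B3LYP-D3(BJ)/def2-SVP has 2.1 kcal/mol; 0.7 kcal/mol apart, inside the margin.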